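`CS[C@H]1C[C@H:2]2[N:5]=[N:1][C@:9]1(C)[N:8]=[N:7]2>>CS[C@H]1C[CH:2]=[N:5][N:1]=[C:9]1C.[N:7]#[N:8]`

`C[C@@:9]12CC[C@@H:2]([N:5]=[N:1]1)[N:7]=[N:8]2>>C[C:9]1=[N:1][N:5]=[CH:2]CC1.[N:7]#[N:8]`

As drawn, from left to right, either reaction is a retro-Diels-Alder loss of dinitrogen from the bridged adduct of an azine and an alkene or allene.

Same in both: a bicyclic cage with bridgehead carbons C2 and C9, linked by three two-atom bridges. One bridge is the double-bonded nitrogen pair N5 and N1, another is the double-bonded pair N7 and N8, and the third is a chain of two carbons. C9 carries a methyl group, C2 a hydrogen. Two bonds break, C9-N8 and N7-C2, and no new bond forms between atoms that were apart. N7-N8 rises to a triple bond and leaves as dinitrogen. C9-N1 and C2-N5 each rise to a double bond, while N5-N1 drops to a single bond. The organic product of each member is a six-membered ring with two adjacent nitrogens, and dinitrogen is the second product. The one change sits on the carbon chain, at the carbon bonded to C9. In the methylthio member that carbon bears a methylthio group, attached through sulfur. In the hydrogen member it bears a hydrogen in that place and is a plain methylene. The group therefore stands next to a reacting atom, C9, and on no reacting atom itself.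

The numbers compared are barriers at B3LYP-D3(BJ)/def2-SVP in the gas phase; both kinds of energy are computed on one set of geometries, optimised at B3LYP-D3(BJ)/def2-SVP, with the harmonic frequencies from there; the zero of both barriers is the reactant at its lowest located minimum; no lower barrier is named where the two lie within 1.0 kcal/mol; for the free energies every molecule counts as an ideal gas at 1 atm and 298.15 K.

For the methylthio member the barrier in electronic energy is 8.5 kcal/mol, for the hydrogen member it is 9.8 kcal/mol, a gap of 1.3 kcal/mol with the methylthio member as the lower.

The methylthio member comes to a barrier of 6.3 kcal/mol in free energy, the hydrogen member to one of 7.6 kcal/mol; the methylthio member's is the lower by 1.3 kcal/mol.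

From electronic energy to free energy the methylthio member's barrier moves by -2.2 kcal/mol and the hydrogen member's by -2.2 kcal/mol: taken as the hydrogen member's barrier less the methylthio member's, the gap is +1.3 kcal/mol before the change and after, the same to the tenth.

For the 416 pairs counted in this class, which 385 reactions make up, barriers move by 2.2 kcal/mol in the median, gaps by 0.1 kcal/mol, each taken without its sign; in eight of ten pairs the gap moves by 0.3 kcal/mol at most; 71 of the pairs have a gap that is called in electronic energy: in free energy the order is kept in 44 of these, turned round in none and too close to call in 27; this pair is one of those counted.

Turning to a further pair of the class, the gap in electronic energy stands for the gap in free energy, give or take 0.3 kcal/mol in eight cases of ten; a barrier by itself moves by 2.2 kcal/mol in the median, at least twice as far as a gap (0.1 kcal/mol); how true the harmonic treatment is lies outside these numbers.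

With 0.0 kcal/mol, the move of this pair's gap lies within the allowance of 0.3 kcal/mol; the order of the two holds, with the methylthio member the lower in electronic energy as in free energy.

How often such an estimate holds was counted on some computed cases of the class; for further cases it may hold less often.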